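The bonds to be made and broken are read from the labelled reaction `CC(=O)O[C:3]([CH:5]=[CH2:2])=[CH2:9].CO/[CH:1]=[CH:4]/C#N>>CO[C@H:1]1[CH2:9][C:3](OC(C)=O)=[CH:5][CH2:2][C@@H:4]1C#N`. C2-C4 forms and C9-C1 forms; these are the two new bonds. C5-C3 rises to a double bond. C2-C5 drops to a single bond, C3-C9 drops to a single bond and C4-C1 drops to a single bond. The acetoxy group stays on C3, the methoxy group on C1 and the cyano group on C4. The product holds a six-membered ring of C1, C9, C3, C5, C2 and C4. As drawn, from left to right, this step is a Diels-Alder reaction.

At the saddle point the reacting atoms form a ring of six atoms, and the shape is exo, with the cyano group as the reference group. That saddle point and the minima on both sides were optimised at B3LYP-D3(BJ)/def2-SVP in the gas phase. The two further levels, B3LYP/6-31G(d) and M06-2X/def2-TZVP, are single points on those geometries. How far does the barrier shift on going from the geometry's own level to each single point? How high is the barrier at each level? And what is the reaction energy at each?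

What follows is electronic energy at B3LYP-D3(BJ)/def2-SVP in the gas phase, with each barrier counted from the separated molecules, wherever nothing else is named. The shifts come first. From B3LYP-D3(BJ)/def2-SVP to B3LYP/6-31G(d)//B3LYP-D3(BJ)/def2-SVP the barrier, counted from the separated molecules, rises by 9.7 kcal/mol; both barriers are in electronic energy in the gas phase. The second single point has another functional and another basis set, and for it the calculation finds this: from B3LYP-D3(BJ)/def2-SVP to M06-2X/def2-TZVP//B3LYP-D3(BJ)/def2-SVP the barrier, counted from the separated molecules, rises by 5.8 kcal/mol; both barriers are in electronic energy in the gas phase. Now the barriers themselves, in the same order of levels, with the geometry's own level at the head. The barrier in electronic energy above the separated molecules in the gas phase, always with the saddle point and the minima on both sides as optimised at B3LYP-D3(BJ)/def2-SVP, comes to 16.0 kcal/mol at B3LYP-D3(BJ)/def2-SVP, 25.7 kcal/mol at B3LYP/6-31G(d) and 21.8 kcal/mol at M06-2X/def2-TZVP.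

The remaining question concerns the two ends of the path, the separated reactants and the ring product. For this pair the geometry's own level gives a reaction energy that comes to -39.2 kcal/mol between the separate, relaxed molecules of the two sides, in electronic energy at B3LYP-D3(BJ)/def2-SVP in the gas phase. The first single point yields a reaction energy that comes to -32.6 kcal/mol between the separate, relaxed molecules of the two sides, in electronic energy at B3LYP/6-31G(d)//B3LYP-D3(BJ)/def2-SVP in the gas phase. The second single point yields a reaction energy that comes to -40.2 kcal/mol between the separate, relaxed molecules of the two sides, in electronic energy at M06-2X/def2-TZVP//B3LYP-D3(BJ)/def2-SVP in the gas phase.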